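Which bonds have to be made and broken in `C/[N:3]=[CH:5]/[C:6](C(F)(F)F)=[CH:9]\[O:4][SiH:2](C)C>>C[N:3](/[CH:5]=[C:6](/C(F)(F)F)[CH:9]=[O:4])[SiH:2](C)C`, and what is each molecule on the two sides of this step?

As drawn, from left to right, this step is a 1,5-shift of a silyl group from oxygen to nitrogen.

N3-Si2 is the new bond on the product side, and O4-Si2 is the bond that is gone. The two molecules are isomers, one molecule on each side, and neither carries a formal charge. The reactant is an open chain with a silyl enol ether at one end and an imine at the other: O4 is bonded to Si2 and C9, and N3 carries a methyl group and a double bond to C5. Along the chain, N3 and O4 are linked through three carbons, C5, C6 and C9. The product is an open chain too, with an aldehyde at one end and an enamine at the other, whose nitrogen N3 bears Si2, the methyl group and C5. C9-O4 rises to a double bond, and C5-C6 rises to a double bond. N3-C5 drops to a single bond, and C6-C9 drops to a single bond. The silyl group consists of Si2 with one hydrogen and two methyl groups. The trifluoromethyl group stands on C6, the middle atom of the five-atom chain from N3 to O4.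

The two reaction energies told here are taken between the reactant and the product, each at its lowest located minimum, as the product side's energy less the reactant side's; in this class one molecule becomes another; a single level serves throughout, B3LYP-D3(BJ)/def2-SVP in the gas phase, for geometries and harmonic frequencies too. In electronic energy the reaction energy is -1.1 kcal/mol, with zero-point energy -0.3 kcal/mol: this step's correction comes to +0.8 kcal/mol. With the count of molecules unchanged no vibration is won from free motion or lost to it; each vibration holds zero-point energy even at absolute zero, and the correction comes from how stiff the vibrations are on either side. Over 14,077 computed steps of every class in which one molecule becomes another (up to 26 non-hydrogen atoms), the median correction is 0.0 kcal/mol, four in five from -0.9 kcal/mol to +1.8 kcal/mol; for any such step of a class not counted here the electronic reaction energy stands as the estimate; margin 1.8 kcal/mol. +0.7 kcal/mol is the median correction of 66 counted steps of this one class; four in five of them lie from +0.3 kcal/mol to +1.0 kcal/mol; the step told here stands inside that range. Knowing the class sharpens the estimate: add 0.7 kcal/mol to the electronic reaction energy of a further step to reach the one with zero-point energy, margin 0.4 kcal/mol, that range's farthest reach from its median; such a margin covers the correction alone and says nothing of how accurate either reaction energy is. On this step the coarser rule adds nothing: -1.1 kcal/mol against -0.3 kcal/mol computed, 0.8 kcal/mol apart, inside the coarser rule's margin of 1.8 kcal/mol. With the class's median instead, -1.1 kcal/mol plus 0.7 kcal/mol makes -0.4 kcal/mol, 0.1 kcal/mol away from the computed -0.3 kcal/mol, inside the class's margin of 0.4 kcal/mol; here the class's rule comes nearer.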